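How far along its path does the saddle point of this step lie, and where does that place it among the steps of its class? At the reactant end of the path, before any bond has started to change, stands the open-chain cation `C=C[C+](/C=C/F)OC`. The step as drawn, with its reacting atoms labelled, is `CO[C+]([CH:5]=[CH2:3])/[CH:1]=[CH:9]/F>>COC1=[CH:1][C@H:9](F)[CH2:3][CH+:5]1`. As drawn, from left to right, this step is a 4 pi electrocyclic ring closure of a pentadienyl cation.

The chain of the reactant runs through five carbons: C3, C5, a central carbon, C1 and C9. The central carbon has no label of its own; it carries the methoxy group and the formal positive charge. Two carbon-carbon double bonds flank it, C3-C5 on one side and C1-C9 on the other, and C1-C9 is drawn E. C3 is a methylene end with two hydrogens and no substituent. C9, the other end of the chain, carries one hydrogen and a fluorine atom. C5 and C1 each carry one hydrogen and stand directly next to the methoxy-bearing carbon, so the methoxy group sits two bonds from each end of the chain and the fluorine sits on one end itself.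

One new bond is made in this step: C3-C9 forms and joins the two ends of the chain, so a ring closes. C3-C5 drops to a single bond. C1-C9 drops to a single bond. The product `COC1=[CH:1][C@H:9](F)[CH2:3][CH+:5]1` is a cation with a five-membered carbon ring. Going round that ring, the atoms are C1, C9, C3, C5 and the methoxy-bearing carbon. As drawn, the ring double bond joins the methoxy-bearing carbon to C1, and the formal positive charge stands on C5. C3 is now a methylene group inside the ring, bonded to C5 and C9. C9 has four single bonds, to C1, C3, hydrogen and fluorine, and is drawn as a stereocentre. The methoxy group stays on its carbon throughout.

A bond's progress is the share made of its change in Wiberg bond order from end to end of the path; the energies, electronic, in the gas phase, at B3LYP-D3(BJ)/def2-SVP, count from the minimum at the reactant end of the path. 21.3 kcal/mol up to the saddle point, +10.2 kcal/mol from end to end of the path. The saddle point in numbers: C3-C9 2.00 Å (bond order 0.47). There the forming bond has come 49% of its way; in its class, 180 steps computed alike, the median is 29% and eight of ten lie between 21% and 43%: this step lies over the upper end of that span. Cut in two at their median reaction energy, -21.1 kcal/mol, these steps part so: the more downhill half has its saddle points at a median of 25%, the other half at 38%: in this class the bonds have come less far at the saddle points of the more downhill steps; this step is of the less downhill half. Its class beside two others computed alike, in the order of their median reaction energies; each gives that median and the median of how far the bonds have come at the saddle points: 30 steps of the kind a gas-phase four-centre addition of a single alcohol molecule across the two carbons of a ketene: -38.7 kcal/mol, 46%; this step's own class, 180 steps: -21.1 kcal/mol, 29%; 201 steps of the kind a loss of carbon dioxide from a 1,3,4-oxathiazol-2-one to a nitrile sulfide: +8.4 kcal/mol, 62%. Within 14 points of the median of this step's class: there lie eight of ten or more of its steps, and so much a next step of the class has to allow for; less far the more downhill that next step is.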